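`[H]/N=[C:9](/N)[C:5](C)(N)[C-:6]=[NH2+:7]`

Which bonds change in this step of one molecule, and what correction separates its two barriers? C5 carries a methyl group and an amino group and is bonded to the two other reacting carbons, C6 and C9, in `[H]/N=[C:9](/N)[C:5](C)(N)[C-:6]=[NH2+:7]>>[H]/N=[C:9](N)\[C:6]([NH2:7])=[C:5](\C)N`. The steps classed with this one are steps that start from one molecule, taken from a public data set and computed anew; they share one pattern of bonds with it: a carbon-carbon bond forms, a carbon-carbon bond breaks, a carbon-carbon single bond becomes a double bond and a carbon-nitrogen double bond becomes a single bond. The class takes in which changing bonds share an atom and leaves out all else in a structure; in size the members go up to 9 non-hydrogen atoms.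

C9 bears an imine nitrogen and an amino group, and its third neighbour is C5. C6 has two neighbours, C5 and N7. As drawn, the reactant carries no net charge but holds two formal charges: the negative one stands on C6, and the positive one on N7, a nitrogen with two hydrogens that is double-bonded to C6. C5 is a saturated carbon with four non-hydrogen neighbours.

In this step the C6-C9 bond forms and the C9-C5 bond breaks. C6-N7 drops to a single bond, and C6-C5 rises to a double bond. At the saddle point C5, C6 and C9 form a ring of three atoms, and N7 lies outside it. The product has no formal charges. Its new features are the double bond between C5 and C6 and the bond from C6 to C9; C6 now bears C9 and N7 as an amino group, and C5 bears the methyl and amino groups at the other end of the double bond.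

Both barriers count from the minimum at the reactant end of the path, at B3LYP-D3(BJ)/def2-SVP, with geometries and harmonic frequencies of that level, as an ideal gas at 298.15 K and 1 atm; in this class one molecule passes through the saddle point. A Gibbs free energy of activation adds to the electronic barrier the changes in zero-point energy, thermal enthalpy and, times minus the temperature, entropy. This step's barrier goes from 19.5 kcal/mol in electronic energy to 18.2 kcal/mol in free energy: by -1.3 kcal/mol. Over 114 counted steps of the class: a median correction of -1.3 kcal/mol, -2.2 kcal/mol to -0.5 kcal/mol for four in five; this step's correction lies inside that range. The rule to carry over: electronic barrier less 1.3 kcal/mol gives the barrier in free energy, within 0.9 kcal/mol for at least four in five counted steps. On this step the rule predicts 18.2 kcal/mol, the calculation finds 18.2 kcal/mol, 0.0 kcal/mol away, inside the margin.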